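The cyclopropyl member is drawn as `C/[N:3]=[N+:7](\C)[N-:2]C(=O)C(F)(F)F.C1CC1[CH:1]=[CH2:6]>>C[N:3]1[N:7](C)[N:2](C(=O)C(F)(F)F)[CH2:6][C@H:1]1C1CC1`, and the allyl member as `C/[N:3]=[N+:7](\C)[N-:2]C(=O)C(F)(F)F.C=CC[CH:1]=[CH2:6]>>C=CC[C@@H:1]1[N:3](C)[N:7](C)[N:2](C(=O)C(F)(F)F)[CH2:6]1`.

One class holds both reactions shown: taken from left to right as drawn, either one is a 1,3-dipolar cycloaddition of an azimine to an alkene.

Both reactions start from the same azimine, a chain of three nitrogens. N3 carries a methyl group and is double-bonded to N7, N7 carries a methyl group and a formal positive charge, and N2 carries a formal negative charge and a trifluoroacetyl group. On the left-hand side of each reaction, this azimine stands beside an alkene: C6 is a terminal methylene carbon, double-bonded to C1, and C1 bears one hydrogen and one substituent. The right-hand side of each reaction is a single molecule containing a five-membered ring of three nitrogens and two carbons. Going round that ring, the atoms run N3, N7, N2, C6, C1. Two bonds form in both reactions: N3-C1 and N2-C6. N3-N7 drops to a single bond, C1-C6 drops to a single bond, and the formal charges on N7 and N2 are gone.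

The one group that changes is the substituent on C1. In the cyclopropyl member, it is a three-membered carbon ring joined to C1 through one of its ring carbons. In the allyl member, it is a methylene carbon joined to C1 and bearing a vinyl end. On both sides of each reaction, the group is attached directly to C1, an atom whose bonds change. The allyl group's own double bond is one carbon removed from C1.

The four reaction energies are electronic energies, computed for the gas phase; both reaction energies are defined alike: the difference between the separate, relaxed molecules of the two sides, with the left-hand side subtracted; the structures of reactants and products were optimised once, at B3LYP-D3(BJ)/def2-SVP, and both levels use them; lower means more negative or less positive, and a lower member is named only where the two differ by more than 1.0 kcal/mol.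

The cyclopropyl member's reaction energy at B3LYP/def2-SVP amounts to -33.3 kcal/mol, the allyl member's to -36.6 kcal/mol: the allyl member is lower in reaction energy by 3.3 kcal/mol.

Taken at B3LYP-D3(BJ)/def2-SVP, the reaction energy is -42.8 kcal/mol in the cyclopropyl member's case and -45.6 kcal/mol in the allyl member's; the allyl member's reaction energy is the lower of the two, by 2.8 kcal/mol.

The difference, the allyl member's reaction energy less the cyclopropyl member's, is what a formal exchange would cost or give: the allyl member's reaction forwards together with the cyclopropyl member's backwards.

The step from B3LYP/def2-SVP to B3LYP-D3(BJ)/def2-SVP changes the reaction energy of the cyclopropyl member by -9.5 kcal/mol and that of the allyl member by -9.0 kcal/mol; with its sign, the difference is -3.3 kcal/mol before and -2.8 kcal/mol after the change, 0.5 kcal/mol apart.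

For this class the count runs over 300 pairs, which draw on 222 reactions: 0.5 kcal/mol is the median size of a difference's change, 9.4 kcal/mol that of a reaction energy's shift; in eight pairs out of ten the change is 1.1 kcal/mol or less; of 228 pairs with a lower member at B3LYP/def2-SVP, that member is still the lower at B3LYP-D3(BJ)/def2-SVP in 213, the other one in none, and the call is too close in 15; this pair is one of the pairs counted for the class.

If a pair is a new one of this class, carry the difference at B3LYP/def2-SVP over unchanged; eight times out of ten the difference at B3LYP-D3(BJ)/def2-SVP lies within 1.1 kcal/mol of that; the ranking is kept in 213 of 228 ranked pairs; for a single reaction energy the median shift is 9.4 kcal/mol: at least twice a difference's 0.5 kcal/mol; agreement between the two settings is counted; the accuracy of either level is a separate matter.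

Held against that rule, this pair's difference changes by 0.5 kcal/mol, within the rule's 1.1 kcal/mol; the ranking is the same both times: the allyl member lies lower at B3LYP/def2-SVP and at B3LYP-D3(BJ)/def2-SVP.

How often such an estimate holds was counted on some computed cases of the class; for further cases it may hold less often.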